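`C[C:6](O)=[O:3].C[CH:2](N)N`

A methyl group and a hydroxyl group sit on the carbonyl carbon C6 of acetic acid, and a methyl group, two amino groups and the hydrogen H2 sit on C2 of its partner, a diamine with both nitrogens on one carbon, in the reaction `C[C:6](O)=[O:3].C[CH:2](N)N>>C[C:6](O)([OH:3])[C:2](C)(N)N`. The steps of one class all share one pattern of changing bonds between the same elements; in this step a carbon-carbon bond forms, a hydrogen-oxygen bond forms, a carbon-hydrogen bond breaks and a carbon-oxygen double bond becomes a single bond; the members are steps that start from two molecules, taken from a public data set and computed anew. The class takes in which changing bonds share an atom and leaves out all else in a structure; in size the members go up to 10 non-hydrogen atoms. The acid takes part through its carbonyl group, and the diamine through the one carbon-hydrogen bond at C2, the carbon that bears both amino groups. C2-H2 breaks, and the new H2-O3 bond forms at the carbonyl oxygen. In the same step the new C2-C6 bond forms, and C6-O3 drops to a single bond. At the saddle point the reacting atoms C2, C6, O3 and H2 form a ring of four atoms. The product is new in the C2-C6 bond, which links the two starting molecules into one chain of four carbons. In it C6 bears two hydroxyl groups and a methyl group beside C2, and C2 bears two amino groups and a methyl group, with no hydrogen. C6 has three neighbours in the acid and four in the product; C2 has four on both sides, with C6 in the place of H2. The two barriers are taken from the separated molecules; one level serves throughout, B3LYP-D3(BJ)/def2-SVP, for geometries and harmonic frequencies too; free energies are for ideal gases at 1 atm each, 298.15 K; in this class two molecules meet at the saddle point. To reach a free energy of activation the electronic barrier is corrected for zero-point energy, for thermal enthalpy and, through minus the temperature times its change, for entropy. In electronic energy the barrier is 74.6 kcal/mol, in free energy 84.5 kcal/mol: this step's correction comes to +9.9 kcal/mol. The entropy term alone comes to +12.9 kcal/mol: at the saddle point two molecules move as one unit, and free motion has turned into vibration. 86 steps of the class are counted: their median correction is +9.3 kcal/mol, and four of five run from +7.4 kcal/mol to +10.7 kcal/mol; this step's correction lies inside that range. A margin of 1.9 kcal/mol around the electronic barrier plus 9.3 kcal/mol took in at least four in five of these steps: keep it for a further step. For this step the sum is 83.9 kcal/mol, the computed barrier 84.5 kcal/mol: a gap of 0.6 kcal/mol, inside the margin.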